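Let us put on the board what the forecaster could see, and what not. It saw the two drawn molecules, the product, the list of bonds that change, the level and the medium. It saw no number at all. For names, partner A is `[N-:8]=[N+:4]=[N:5]c1cccc(F)c1`, which bears N4, N5 and N8, and partner B is `[CH2:2]=[CH:9]C(N)=O`, which bears C2 and C9. Written with its labels, the whole step is `Fc1cccc([N:5]=[N+:4]=[N-:8])c1.NC(=O)[CH:9]=[CH2:2]>>NC(=O)[C@@H:9]1[N:8]=[N:4][N:5](c2cccc(F)c2)[CH2:2]1`.

We read the drawing together. In partner A the three nitrogen atoms stand in a row, N5 on the fluorinated aryl ring, N4 in the middle with the formal positive charge, N8 at the end with the formal negative charge. In partner B the methylene carbon is C2, and C9 bears the amide group. N5-C2 forms and N8-C9 forms, and with them a ring closes. The product ring holds C2, C9, N8, N4 and N5. The aryl group stays on N5 and the amide group stays on C9.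

Now the forecast. The forecaster reasoned that both new bonds would be made in one transition state. It reasoned that N8 would be the attacking end of partner A, so that N8-C9 should be the tighter contact and N5-C2 should stay the longer one. The forecaster thought that bringing two molecules into one would be costly, and it expected a slow reaction on that ground. The forecaster pictured both contacts as stretched beyond their final lengths yet already bonding, so it guessed a central transition state.

We turn to the optimised saddle point, where the reacting atoms form a ring of five atoms, with the amide carbonyl group s-cis to the reacting double bond beside it. Its curvature is that of a true saddle, with a single imaginary frequency of 363i cm-1. The contact at the aryl-bearing nitrogen comes out as N5-C2 measuring 2.09 Å at the transition state. On this distance, the forecast of 2.35 Å for N5-C2 was 0.26 Å too long. At the other end of the azide the calculation finds N8-C9 measuring 2.22 Å. The forecast of 2.18 Å for N8-C9 was 0.04 Å too short, which counts as a hit. But the guess that N8-C9 would be the tighter contact does not hold: N5-C2 is the shorter of the two. For scale we write next to them the ends of the path, N5-C2 measuring 1.46 Å at the product end of the path and N8-C9 measuring 1.48 Å.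

How far along are the bonds at that point? A word on bookkeeping comes in here: the charges are IAO charges and the bond orders are of Wiberg's kind, in the IAO basis, at B3LYP-D3(BJ)/def2-SVP. By that count, N5-C2 has covered 36% of the way to its product bond order at the transition state, and N8-C9 has covered 32% of the way to its product bond order. Side by side, the bond order of N5-C2 at the transition state, 0.35, and that of N8-C9, 0.32, are about the same. The alkene bond keeps a C2-C9 bond order of 1.53 at the transition state. As to where the saddle point lies between the two sides, the blind forecast that the transition state would be central does not hold: the transition state is early.

What does it cost to get there? We fix the convention once: what follows is free energy (low modes after Grimme, 1 M) at ωB97M-V/def2-TZVP on geometries from B3LYP-D3(BJ)/def2-SVP in the gas phase wherever nothing else is named, with each barrier counted from the separated molecules. We split the electronic part between the partners before we look at the free energy. Bending the azide takes an electronic distortion energy of partner A of 19.7 kcal/mol at B3LYP-D3(BJ)/def2-SVP in the gas phase. The alkene needs an electronic distortion energy of partner B of 5.5 kcal/mol at B3LYP-D3(BJ)/def2-SVP in the gas phase. Against these stands an electronic interaction energy of -15.2 kcal/mol between the two distorted partners at the transition state at B3LYP-D3(BJ)/def2-SVP in the gas phase. The electronic climb itself is a barrier of 10.1 kcal/mol in electronic energy above the separated molecules at B3LYP-D3(BJ)/def2-SVP in the gas phase. The ring, once closed, lies at a -16.5 kcal/mol reaction energy in free energy (low modes after Grimme, 1 M) between the separate, relaxed molecules of the two sides at ωB97M-V/def2-TZVP//B3LYP-D3(BJ)/def2-SVP in the gas phase. And the height we were asked about is a barrier of 29.1 kcal/mol in free energy (low modes after Grimme, 1 M) above the separated molecules at ωB97M-V/def2-TZVP//B3LYP-D3(BJ)/def2-SVP in the gas phase. For that height, the blind forecast of 28.0 kcal/mol for the barrier in free energy (low modes after Grimme, 1 M) above the separated molecules at ωB97M-V/def2-TZVP//B3LYP-D3(BJ)/def2-SVP in the gas phase was 1.1 kcal/mol too low, which counts as a hit.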